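What sits on the reacting atoms in `CC[C:1](C)=[N+:9]=[N-:6].COC(OC)[C:2]#[CH:5]>>CC[C@:1]1(C)[N:9]=[N:6][C:2](C(OC)OC)=[CH:5]1`? C1, the carbon end of the diazo group, carries an ethyl and a methyl group and is double-bonded to N9, which is double-bonded in turn to the terminal N6. Formally N9 bears the positive charge and N6 the negative one. The alkyne has a hydrogen on C5 and a dimethoxymethyl group on C2.

Which bonds have to change? C1-C5 and N6-C2 form, and the product holds a ring of five atoms: C1, N9, N6, C2 and C5. C1-N9 drops to a single bond, and C2-C5 drops from a triple to a double bond. C1 then holds four single bonds, to the ethyl group, the methyl group, N9 and C5.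

As drawn, from left to right, this step is a 1,3-dipolar cycloaddition of a diazo compound to an alkyne.

How hard should the step be, judged from these structures alone? The forecaster reasoned that the two alkyl groups on C1 would make the dipole a better nucleophile. It expected a cost as well, from building a quaternary centre at C1. The dimethoxymethyl group was thought to activate the alkyne only mildly. The forecaster judged that help and cost would roughly balance.

How much energy should the step release? The forecaster reasoned that trading two pi bonds for two new sigma bonds would make the step strongly downhill. It expected the new quaternary centre to trim that driving force somewhat.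

Now the barrier itself. The setting, unless another is named: electronic energy, ωB97M-V/def2-TZVP//B3LYP-D3(BJ)/def2-SVP, the gas phase, with a barrier measured from the separated molecules. The calculation gives a barrier of 9.3 kcal/mol at ωB97M-V/def2-TZVP//B3LYP-D3(BJ)/def2-SVP in the gas phase, in electronic energy, above the separated molecules. The blind forecast of 15.0 kcal/mol for the barrier in electronic energy above the separated molecules at ωB97M-V/def2-TZVP//B3LYP-D3(BJ)/def2-SVP in the gas phase came out 5.7 kcal/mol too high.

Does the kind of energy matter? Zero-point energy comes in next, with a barrier of 10.2 kcal/mol at ωB97M-V/def2-TZVP//B3LYP-D3(BJ)/def2-SVP in the gas phase, in electronic energy with zero-point energy, above the separated molecules. For enthalpy the saddle point has a barrier of 9.7 kcal/mol at ωB97M-V/def2-TZVP//B3LYP-D3(BJ)/def2-SVP in the gas phase, in enthalpy, above the separated molecules. Free energy brings a barrier of 23.2 kcal/mol at ωB97M-V/def2-TZVP//B3LYP-D3(BJ)/def2-SVP in the gas phase, in free energy (harmonic, 1 atm), above the separated molecules. The treatment of the low modes gives a barrier of 24.0 kcal/mol at ωB97M-V/def2-TZVP//B3LYP-D3(BJ)/def2-SVP in the gas phase, in free energy (low modes after Grimme, 1 atm), above the separated molecules.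

The standard state of a free energy for dissolved molecules is the reference concentration at which each species is counted. Referred to that concentration, the harmonic treatment comes to a barrier of 21.3 kcal/mol at ωB97M-V/def2-TZVP//B3LYP-D3(BJ)/def2-SVP in the gas phase, in free energy (harmonic, 1 M), above the separated molecules. The low-mode variant reaches a barrier of 22.1 kcal/mol at ωB97M-V/def2-TZVP//B3LYP-D3(BJ)/def2-SVP in the gas phase, in free energy (low modes after Grimme, 1 M), above the separated molecules.

What of the level of theory? One set of structures, the saddle point and the minima on both sides as optimised at B3LYP-D3(BJ)/def2-SVP, gives a barrier in electronic energy above the separated molecules in the gas phase of 6.2 kcal/mol at B3LYP-D3(BJ)/def2-SVP, 8.9 kcal/mol at B3LYP-D3(BJ)/def2-TZVP, 8.9 kcal/mol at M06-2X/6-311+G(d,p), 5.5 kcal/mol at PBE0-D3(BJ)/def2-SVP and 9.3 kcal/mol at ωB97M-V/def2-TZVP. Taken one by one, with B3LYP-D3(BJ)/def2-SVP as the reference, B3LYP-D3(BJ)/def2-TZVP//B3LYP-D3(BJ)/def2-SVP gives a barrier, counted from the separated molecules, that is 2.7 kcal/mol higher, in electronic energy in the gas phase. Next, with B3LYP-D3(BJ)/def2-SVP as the reference, M06-2X/6-311+G(d,p)//B3LYP-D3(BJ)/def2-SVP gives a barrier, counted from the separated molecules, that is 2.7 kcal/mol higher, in electronic energy in the gas phase. Finally, with B3LYP-D3(BJ)/def2-SVP as the reference, PBE0-D3(BJ)/def2-SVP//B3LYP-D3(BJ)/def2-SVP moves the barrier, counted from the separated molecules, by no more than 0.7 kcal/mol, in electronic energy in the gas phase: the two values count as about the same.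

Where does the step lead? The path ends with a reaction energy of -55.2 kcal/mol at ωB97M-V/def2-TZVP//B3LYP-D3(BJ)/def2-SVP in the gas phase, in electronic energy, between the minima at the two ends of the path. The same path carries a reaction energy of -49.3 kcal/mol at B3LYP-D3(BJ)/def2-SVP in the gas phase, in electronic energy, between the minima at the two ends of the path. The separate molecules show a reaction energy of -62.1 kcal/mol at ωB97M-V/def2-TZVP//B3LYP-D3(BJ)/def2-SVP in the gas phase, in electronic energy, between the separate, relaxed molecules of the two sides. The blind forecast of -52.0 kcal/mol for the reaction energy in electronic energy between the separate, relaxed molecules of the two sides at ωB97M-V/def2-TZVP//B3LYP-D3(BJ)/def2-SVP in the gas phase came out 10.1 kcal/mol too high.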